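`[N-:9]=[N+:6]=[O:3].C=CC(=O)OC[CH:8]=[CH2:5]`

Five atoms form the ring in which the bonds change: O3, N6 and N9 of one molecule, C8 and C5 of the other. Take nothing about them on trust, and start from the drawing: `[N-:9]=[N+:6]=[O:3].C=CC(=O)OC[CH:8]=[CH2:5]>>C=CC(=O)OC[C@H:8]1[O:3][N:6]=[N:9][CH2:5]1`. The step drawn here, read from left to right, is a 1,3-dipolar cycloaddition of nitrous oxide to an alkene. On the left stands `[N-:9]=[N+:6]=[O:3]`, a chain of three atoms: N9 at one end with the formal negative charge, N6 in the middle with the formal positive charge, O3 at the other end. Beside it stands `C=CC(=O)OC[CH:8]=[CH2:5]`, which holds two carbon-carbon double bonds. One lies on the acid side of the ester group and is drawn alike on both sides of the arrow. The other joins C8 and C5 on the alcohol side: C5 is a methylene end, and C8 carries the methylene group that leads to the ester oxygen. On the right, `C=CC(=O)OC[C@H:8]1[O:3][N:6]=[N:9][CH2:5]1` closes a ring that runs O3, N6, N9, C5, C8 and back to O3. Two bonds form, O3-C8 and N9-C5. O3 and N9 are the ends of the three-atom chain, and C8 and C5 are the ends of the double bond, so the two new bonds close the ring across both. O3-N6 drops to a single bond, and so does C8-C5.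

Distances and energies come from the calculation alone. The setting, unless another is named: electronic energy, B3LYP-D3(BJ)/def2-SVP, the gas phase, with a barrier measured from the complex of the two partners. Bond orders are Wiberg bond orders in the IAO basis.

Sceptic's first test: where does the transition state lie? The calculation finds that the transition state comes at 46% of the stretch of the path in which the bonds change. Does that place on the way also say how far the two forming bonds have changed? At the transition state the two forming bonds stand, on average, at 40% of their change in bond order; under 40% counts as early and over 60% as late, so it is central; the per cent of the stretch measures something else, the place on the way. Then the bonds themselves: what do O3-C8 and N9-C5 measure at that transition state? In the calculation, the point at 46% of the stretch of the path in which the bonds change has an electronic energy at B3LYP-D3(BJ)/def2-SVP in the gas phase of 25.0 kcal/mol above the complex of the two partners, with 2.10 Å for O3-C8 (bond order 0.32), 1.99 Å for N9-C5 (0.45). How high is the climb to it? The calculation arrives at a barrier of 25.0 kcal/mol at B3LYP-D3(BJ)/def2-SVP in the gas phase, in electronic energy, above the complex of the two partners. Next to it comes a barrier of 29.7 kcal/mol at ωB97M-V/def2-TZVP//B3LYP-D3(BJ)/def2-SVP in the gas phase, in electronic energy, above the complex of the two partners. The path runs in one stage.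

And what do O3 and C8, N9 and C5 measure beyond the transition state? Along the computed path, the point at 97% of the stretch of the path in which the bonds change has an electronic energy at B3LYP-D3(BJ)/def2-SVP in the gas phase of 1.1 kcal/mol below the complex of the two partners, with 1.58 Å for O3-C8 (bond order 0.84), 1.52 Å for N9-C5 (0.95). By the calculation, the point at 97% of that stretch is not the path's end: its energy stands 5.4 kcal/mol above the minimum at the product end of the path. The calculation assigns the step a -6.5 kcal/mol reaction energy at B3LYP-D3(BJ)/def2-SVP in the gas phase, in electronic energy, between the minima at the two ends of the path.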